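`NC1OC1[CH2:8][OH:6]>>NC1OC1[CH:8]=[O:6].[H][H]` Of the hydrogen on the carbinol carbon and the hydrogen of the hydroxyl group, whose charge turns more negative on the way to the transition state?

The reactant `NC1OC1[CH2:8][OH:6]` is a three-membered ring ether that bears an amino group on one ring carbon and a hydroxymethyl group on the other. The products are the aldehyde `NC1OC1[CH:8]=[O:6]` and dihydrogen `[H][H]`. C8-H8 breaks, O6-H6 breaks and H6-H8 forms, and the reacting atoms close a ring of four atoms at the transition state. For the far side of the step, where the path ends, the product molecules lie side by side in one complex.

The IAO charges on the named atoms, at B3LYP-D3(BJ)/def2-SVP, in e, each at the reactant end of the path, at the transition state and at the product end: H8 0.11, -0.05, -0.03; C8 -0.04, 0.18, 0.25; O6 -0.54, -0.63, -0.36; H6 0.34, 0.36, 0.02. H8 is one of the two hydrogens drawn on the carbon of the hydroxymethyl group, and on the way to the transition state H8 has become more negative by 0.16 e: the largest such shift among the named atoms. C8 is that carbon itself, joined to the ring ether on one side and to the hydroxyl oxygen on the other; on the way to the transition state C8 has become more positive by 0.22 e: the largest such shift among the named atoms.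

The Wiberg bond orders (IAO basis, at B3LYP-D3(BJ)/def2-SVP) of the bonds that change, again at the reactant end of the path, the transition state and the product end: H6-H8 0.00, 0.27, 0.99; C8-H8 0.93, 0.37, 0.00; O6-H6 0.84, 0.18, 0.01; C8-O6 1.00, 1.17, 1.92. O6-H6 is the bond of the hydroxyl group, and H6-H8 joins the two departing hydrogens; among the bonds that form or break the one furthest along at the transition state is O6-H6, which breaks, at 79% of its change in bond order; the one least far along is H6-H8, which forms, at 27%. In the mode that belongs to the single imaginary frequency of 2203i cm-1 at the transition state, O6-H6 and H6-H8 have the largest shares of the stretching of the three forming and breaking bonds: 44% and 43%. The Wiberg orders of an atom's own changing bonds, summed at the reactant end of the path, then at the transition state, then at the product end: H8 (H6-H8 and C8-H8): 0.93, 0.64, 0.99, with its lowest value at the transition state; C8 (C8-H8 and C8-O6): 1.93, 1.54, 1.92, with its lowest value at the transition state. For the expulsion of dihydrogen from the hydroxymethyl group the calculation gives a barrier in electronic energy above the minimum at the reactant end of the path at ωB97M-V/def2-TZVP//B3LYP-D3(BJ)/def2-SVP in the gas phase that comes to 94.1 kcal/mol.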